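Notes to self on this step: `Clc1ccccc1[N:6]=[N+:5]=[N-:9].C[C:4](C)=[CH:1]CC#N>>C[C:4]1(C)[N:6](c2ccccc2Cl)[N:5]=[N:9][C@H:1]1CC#N`.

The forecaster thought that the alkene was unactivated because the cyano group stood one carbon away from it. The step drawn here, read from left to right, is a 1,3-dipolar cycloaddition of an azide to an alkene. Partner A is `[N-:9]=[N+:5]=[N:6]c1ccccc1Cl`, which bears N5, N6 and N9, and partner B is `C[C:4](C)=[CH:1]CC#N`, which bears C1 and C4.

What the drawing gives me: N6 bears the ortho-chlorophenyl group, C4 bears two methyl groups and C1 bears the cyanomethyl chain. N6 and N9 are the two ends of the azide, with N5 between them. N6-C4 and N9-C1 are the two bonds that form, C4-C1 drops to a single bond, and N6-N5 drops to a single bond. The product therefore has a ring of five atoms.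

Back to the forecast. It reasoned that neither partner had strong push or pull character, and that the barrier should be raised by this. The two methyl groups on C4 should add to the barrier, and the forecaster assumed that the electron-rich alkene would offset part of it. The forecaster reasoned that N6-C4 should be the longer forming bond because C4 carried two methyl groups and the aryl nitrogen was the less electrophilic end. The terminal nitrogen and the less substituted C1 should give the shorter bond, N9-C1. The forecaster pictured a central transition state since the forming bonds should still be extended.

Now to the calculation. Along the path the bonds change in one stage. The saddle point has an N6-C4 distance of 2.22 Å at the transition state. The forecast of 2.40 Å for N6-C4 proved 0.18 Å too long. The optimised structure has an N9-C1 distance of 2.11 Å. The forecast of 2.15 Å for N9-C1 proved 0.04 Å too long, which counts as a hit. For comparison, the finished ring has an N6-C4 distance of 1.49 Å at the product end of the path and an N9-C1 distance of 1.49 Å.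

How far have the bonds come? Some conventions for that question: the charges are IAO charges and the bond orders are of Wiberg's kind, in the IAO basis, at B3LYP-D3(BJ)/def2-SVP. The saddle point carries a bond order of 0.27 for N6-C4 at the transition state and a bond order of 0.38 for N9-C1. The bonds of the old skeleton stand at a bond order of 1.37 for N6-N5, a bond order of 2.09 for N9-N5 and a bond order of 1.47 for C4-C1. On the scale of the whole path, N6-C4 has covered 29% of the way to its product bond order, and N9-C1 has covered 38% of the way to its product bond order. The two forming bonds have made 34% of their change in bond order on average. The blind forecast that the transition state would be central does not hold: the transition state is early.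

Charge is the next thing to look at. Partner B has given up 0.10 e of charge at the transition state, and partner A has taken up 0.10 e of charge at the transition state. Atom by atom, the path starts with -0.25 e on N6 at the reactant end of the path and arrives at -0.21 e on N6 at the transition state. At the terminal nitrogen the pair is -0.15 e on N9 at the reactant end of the path and -0.16 e on N9 at the transition state. On the alkene side there is 0.05 e on C4 at the reactant end of the path and 0.09 e on C4 at the transition state. Its neighbour has -0.18 e on C1 at the reactant end of the path and -0.14 e on C1 at the transition state.

The orbitals of the separate molecules come next, with the HOMO of partner A at -6.4 eV at B3LYP-D3(BJ)/def2-SVP and the LUMO of partner A at -1.3 eV at B3LYP-D3(BJ)/def2-SVP. Beside them stand the HOMO of partner B at -7.1 eV at B3LYP-D3(BJ)/def2-SVP and the LUMO of partner B at -0.1 eV at B3LYP-D3(BJ)/def2-SVP. The gap from the HOMO of partner A to the LUMO of partner B at B3LYP-D3(BJ)/def2-SVP, 6.3 eV, is larger than the gap from the HOMO of partner B to the LUMO of partner A at B3LYP-D3(BJ)/def2-SVP, 5.8 eV.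

On to the energies, and one convention to keep in mind: here the level is ωB97M-V/def2-TZVP//B3LYP-D3(BJ)/def2-SVP in the gas phase, energies are told in electronic energy and a barrier is measured from the separated molecules, save where something else is named. The overall step comes with a reaction energy of -33.6 kcal/mol at ωB97M-V/def2-TZVP//B3LYP-D3(BJ)/def2-SVP in the gas phase, in electronic energy, between the separate, relaxed molecules of the two sides.

What does it cost to bend the two molecules into shape? The electronic distortion energy of partner A at B3LYP-D3(BJ)/def2-SVP in the gas phase, 21.5 kcal/mol, is larger than that of partner B, 8.5 kcal/mol. Against that stands an electronic interaction energy of -20.1 kcal/mol between the two distorted partners at the transition state at B3LYP-D3(BJ)/def2-SVP in the gas phase. The 21.5 kcal/mol of electronic energy to distort partner A, the 8.5 kcal/mol of electronic energy to distort partner B and the electronic interaction energy of -20.1 kcal/mol between them add up to the barrier of 9.9 kcal/mol in electronic energy above the separated molecules at B3LYP-D3(BJ)/def2-SVP in the gas phase.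

For the climb itself, on the geometries optimised at B3LYP-D3(BJ)/def2-SVP, the saddle point's and those of the minima on both sides, the barrier in electronic energy above the separated molecules in the gas phase comes to 9.9 kcal/mol at B3LYP-D3(BJ)/def2-SVP, 13.9 kcal/mol at B3LYP-D3(BJ)/def2-TZVP, 10.5 kcal/mol at PBE0-D3(BJ)/def2-SVP, 14.4 kcal/mol at ωB97X-D/6-311+G(d,p) and 15.6 kcal/mol at ωB97M-V/def2-TZVP. The blind forecast of 24.0 kcal/mol for the barrier in electronic energy above the separated molecules at ωB97M-V/def2-TZVP//B3LYP-D3(BJ)/def2-SVP in the gas phase proved 8.4 kcal/mol too high.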